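`C[CH:3]=[O:8].C[NH:2][CH2:1]C`

Reading the groups off the drawing: C3 is the carbonyl carbon of acetaldehyde and carries a methyl group and one hydrogen, with O8 doubly bonded to it; in ethylmethylamine, N2 carries a methyl group, H2 and the ethyl group, whose methylene carbon C1 bears a methyl group, H1 and a second hydrogen: `C[CH:3]=[O:8].C[NH:2][CH2:1]C>>C/[N:2]=[CH:1]/C.C[CH2:3][OH:8]`. The steps of one class all share one pattern of changing bonds between the same elements; in this step a carbon-hydrogen bond forms, a hydrogen-oxygen bond forms, a carbon-hydrogen bond breaks, a hydrogen-nitrogen bond breaks, a carbon-nitrogen single bond becomes a double bond and a carbon-oxygen double bond becomes a single bond; the members are steps that start from two molecules, taken from a public data set and computed anew. The class takes in which changing bonds share an atom and leaves out all else in a structure; in size the members go up to 9 non-hydrogen atoms. Neither molecule carries a formal charge. The traffic between the two molecules is hydrogen alone, and two hydrogens make the crossing. H1 starts on C1 of the amine and ends up on C3 of the aldehyde: H1-C1 breaks and C3-H1 forms. H2 starts on N2 and ends up on O8: H2-N2 breaks and O8-H2 forms. In the same step C1-N2 rises to a double bond and C3-O8 drops to a single bond. At the saddle point the reacting atoms form a ring of six atoms: C1, H1, C3, O8, H2 and N2. The products are an imine, whose N2 now bears a methyl group and the new double bond to C1, and ethanol, whose C3 now bears the former H1 and whose O8 bears the former H2. Electronic energies in the gas phase, barriers from the separated molecules; both levels on geometries from B3LYP-D3(BJ)/def2-SVP. This step's barrier is 30.6 kcal/mol at B3LYP/def2-SVP and 24.9 kcal/mol at B3LYP-D3(BJ)/def2-SVP: it moves by -5.7 kcal/mol. That move has a median of -4.5 kcal/mol in its class (47 steps computed alike) and runs from -6.1 kcal/mol to -3.6 kcal/mol in eight of ten: this step lies inside that span. For a next step computed alike expect the barrier at B3LYP-D3(BJ)/def2-SVP within 1.6 kcal/mol of its barrier at B3LYP/def2-SVP plus the class's median: the sum lay that near in eight of ten or more of the steps counted. Left as it stands, this step's 30.6 kcal/mol at B3LYP/def2-SVP lies 5.7 kcal/mol from its barrier at B3LYP-D3(BJ)/def2-SVP; the sum with the median, 26.1 kcal/mol, is 1.2 kcal/mol off, within the allowance. This step is one of the 47 steps counted.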